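In `CC(C)/[CH:5]=[S+:6]/[O-:7]` an isopropyl group sits on C5, the carbon end of the C5-S6 double bond, and O7 on the positively charged S6 bears the formal negative charge. In `CNC(=O)[CH:9]=[CH2:8]` a methylamide group sits on C9, and C8 is the unsubstituted methylene end. The product side is `CNC(=O)[C@@H:9]1[C@H:5](C(C)C)[S:6][O:7][CH2:8]1`. The new bonds are C5-C9 and O7-C8, and C5-S6 and C9-C8 each drop to a single bond. The product ring has five atoms: C5, S6, O7, C8 and C9. As drawn, from left to right, this step is a 1,3-dipolar cycloaddition of a sulfine (a thiocarbonyl oxide) to an alkene.

The forecaster reasoned that this pairing of ends was not the one that the polarisation of the partners favoured most, but was probably mistaken, since the negative O7 here meets C8, the electrophilic end of the alkene. It reasoned that the C5-C9 bond would join two substituted carbons, and that the barrier would sit above that of the most favourable channel. The forecaster thought the sulfine a poor dipole because of its strong carbon-sulfur double bond and its large and soft sulfur. The isopropyl branch was expected to add a further cost. For the overall change, the forecaster reasoned that two new sigma bonds would replace two pi bonds. The weak sulfur-oxygen ring bond and the lost conjugation of the alkene partner should reduce the gain, but the exchange should still release energy.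

The energies need a convention: barriers are counted from the separated molecules; unless something else is named they are given in electronic energy, in the gas phase, at ωB97M-V/def2-TZVP//B3LYP-D3(BJ)/def2-SVP. For the saddle point the calculation gives a barrier of 16.2 kcal/mol in electronic energy above the separated molecules at ωB97M-V/def2-TZVP//B3LYP-D3(BJ)/def2-SVP in the gas phase. On the height of this climb, the blind forecast of 17.0 kcal/mol for the barrier in electronic energy above the separated molecules at ωB97M-V/def2-TZVP//B3LYP-D3(BJ)/def2-SVP in the gas phase came out 0.8 kcal/mol too high, which counts as a hit. The same saddle point can be quoted in other kinds of energy. Next on the ladder stands a barrier of 17.8 kcal/mol in electronic energy with zero-point energy above the separated molecules at ωB97M-V/def2-TZVP//B3LYP-D3(BJ)/def2-SVP in the gas phase. One rung on stands a barrier of 17.1 kcal/mol in enthalpy above the separated molecules at ωB97M-V/def2-TZVP//B3LYP-D3(BJ)/def2-SVP in the gas phase. The ladder then reaches a barrier of 31.2 kcal/mol in free energy (harmonic, 1 atm) above the separated molecules at ωB97M-V/def2-TZVP//B3LYP-D3(BJ)/def2-SVP in the gas phase. A different treatment of the vibrations yields a barrier of 31.9 kcal/mol in free energy (low modes after Grimme, 1 atm) above the separated molecules at ωB97M-V/def2-TZVP//B3LYP-D3(BJ)/def2-SVP in the gas phase. A free energy for dissolved species takes as its standard state a fixed concentration of every species, the molar reference, in place of a fixed gas pressure. That reference yields a barrier of 29.3 kcal/mol in free energy (harmonic, 1 M) above the separated molecules at ωB97M-V/def2-TZVP//B3LYP-D3(BJ)/def2-SVP in the gas phase. Its counterpart on the other vibrational treatment is a barrier of 30.0 kcal/mol in free energy (low modes after Grimme, 1 M) above the separated molecules at ωB97M-V/def2-TZVP//B3LYP-D3(BJ)/def2-SVP in the gas phase.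

Where does the count begin? From a second starting point the calculation finds a barrier of 23.2 kcal/mol in electronic energy above the complex of the two partners at ωB97M-V/def2-TZVP//B3LYP-D3(BJ)/def2-SVP in the gas phase. The same starting point carries a barrier of 26.9 kcal/mol in free energy (harmonic, 1 M) above the complex of the two partners at ωB97M-V/def2-TZVP//B3LYP-D3(BJ)/def2-SVP in the gas phase. The distance between the two zeros is a quantity of its own. Counted from the complex of the two partners the barrier in electronic energy at B3LYP-D3(BJ)/def2-SVP in the gas phase is 11.0 kcal/mol higher than counted from the separated molecules. Keep basis-set superposition in mind: with a double-zeta basis, partners that sit close use each other's basis functions, so the complex and the saddle point both come out a few kcal/mol too low relative to the separated molecules.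

The path then runs on to the product ring. The step has a reaction energy of -24.3 kcal/mol in electronic energy between the minima at the two ends of the path at ωB97M-V/def2-TZVP//B3LYP-D3(BJ)/def2-SVP in the gas phase. It also has a reaction energy of -30.0 kcal/mol in electronic energy between the minima at the two ends of the path at B3LYP-D3(BJ)/def2-SVP in the gas phase. The two sides show a reaction energy of -34.4 kcal/mol in electronic energy between the separate, relaxed molecules of the two sides at ωB97M-V/def2-TZVP//B3LYP-D3(BJ)/def2-SVP in the gas phase. The blind forecast of -29.0 kcal/mol for the reaction energy in electronic energy between the separate, relaxed molecules of the two sides at ωB97M-V/def2-TZVP//B3LYP-D3(BJ)/def2-SVP in the gas phase came out 5.4 kcal/mol too high.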